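Notes to self, starting from the drawing: `C[N+:4](=[CH2:6])[C-:5](C(F)(F)F)[C:7](C)=[O:2]>>C[N:4]1[CH2:6][O:2][C:7](C)=[C:5]1C(F)(F)F`. N4 carries a methyl group and a double bond to the methylene carbon C6, and it also has the formal positive charge. Its other neighbour, C5, has the formal negative charge and bears two groups: trifluoromethyl and acetyl. The acetyl carbonyl is C7 and O2, and C7 also holds a methyl group.

As drawn, from left to right, this step is a ring closure of an acyl azomethine ylide to a 4-oxazoline.

Comparing the two sides, C6-O2 forms, and that is the one new bond. The drawn product has a five-membered ring. Going round it: N4, C6, O2, C7, C5, and back to N4. C7-O2 drops to a single bond, N4-C6 drops to a single bond, and C5-C7 rises to a double bond. No bond breaks, and the product drawing has no formal charges.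

Open points: how far has the new bond come at the transition state? Where do the three other bonds stand at that point? Where between reactant and product does the transition state lie? How does charge sit on the two ends of the new bond? How high is the step, and where does it end?

Charges are IAO charges and bond orders are Wiberg bond orders in the IAO basis, at B3LYP-D3(BJ)/def2-SVP.

The optimised structure has C6-O2 measuring 2.08 Å at the transition state, and the path finishes with C6-O2 measuring 1.45 Å at the product end of the path. C6-O2 stands at 29% of its change in bond order at the transition state, with a bond order of 0.34 for C6-O2. For the other three bonds, the calculation has a bond order of 1.37 for C5-C7, a bond order of 1.47 for N4-C6 and a bond order of 1.46 for C7-O2. The transition state is early, and the path runs in one stage.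

Now the two ends of the new bond. The methylene end has -0.18 e on C6 at the reactant end of the path and then -0.03 e on C6 at the transition state. The oxygen end has -0.49 e on O2 at the reactant end of the path and then -0.46 e on O2 at the transition state.

On to the height of the step. The level is PBE0-D3(BJ)/def2-TZVP//B3LYP-D3(BJ)/def2-SVP in the gas phase, the energies are given in electronic energy and a barrier is counted from the reactant at its lowest located minimum, unless something else is named. The calculation puts the step at a 1.9 kcal/mol barrier at PBE0-D3(BJ)/def2-TZVP//B3LYP-D3(BJ)/def2-SVP in the gas phase, in electronic energy, above the reactant at its lowest located minimum. The step ends with a reaction energy of -16.5 kcal/mol at PBE0-D3(BJ)/def2-TZVP//B3LYP-D3(BJ)/def2-SVP in the gas phase, in electronic energy, between the reactant and the product, each at its lowest located minimum.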